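On the left of `FC(F)(F)[C@@H:8]([CH:1]=[CH2:4])[O:9][C:6]#[N:3]>>FC(F)(F)/[CH:8]=[CH:1]\[CH2:4][N:3]=[C:6]=[O:9]`, C8 bears a trifluoromethyl group, one hydrogen, the oxygen O9 and a vinyl group, whose inner carbon is C1 and whose outer carbon, the methylene end, is C4. O9 links C8 to a cyano group, in which C6 is triple-bonded to N3. C6 bears nothing beyond O9 and N3. C8 is a stereocentre as drawn.

The step drawn here, read from left to right, is a [3,3]-sigmatropic rearrangement of an allylic cyanate or thiocyanate to an isocyanate or isothiocyanate.

Which atoms are the reacting ones? There are six: C8, C1 and C4 of the allyl part, and O9, C6 and N3 of the cyanate part. The trifluoromethyl group sits on C8, at one end of that allyl part, and the other end, C4, carries only its two hydrogens. The central carbon C1 bears one hydrogen. At the saddle point these reacting atoms form a ring of six atoms.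

Which bonds form and which break? N3-C4 forms: the nitrogen at the far end of the cyano group becomes bonded to the methylene end. O9-C8 breaks: the carbon bearing the trifluoromethyl group parts from its oxygen.

Which bonds change their order? C6-O9 rises to a double bond, and C8-C1 rises to a double bond. C1-C4 drops to a single bond, and N3-C6 goes from triple to double.

What is new in the product? `[O:9]=[C:6]=[N:3][CH2:4]/[CH:1]=[CH:8]\C(F)(F)F` has an isocyanate group on the methylene carbon C4. Its new alkene C8-C1 carries the trifluoromethyl group on C8, cis to C4 as drawn, and the stereocentre of the reactant `C=C[C@@H](OC#N)C(F)(F)F` is gone.

B3LYP-D3(BJ)/def2-SVP, gas phase, for energies, geometries and harmonic frequencies alike; in this class one molecule passes through the saddle point, and both barriers count from the reactant at its lowest located minimum.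

The energy that vibrations keep at absolute zero, the zero-point energy, differs between starting point and saddle point: that difference is added.

A correction of -0.7 kcal/mol leads from 15.6 kcal/mol in electronic energy to 14.9 kcal/mol with zero-point energy.

In the 168 reactions counted for this class the median correction is -0.9 kcal/mol, four in five from -1.4 kcal/mol to -0.6 kcal/mol.

A margin of 0.5 kcal/mol around the electronic barrier less 0.9 kcal/mol took in at least four in five of these reactions: keep it for a further reaction.

Here: 14.7 kcal/mol with the median correction, 14.9 kcal/mol by the calculation: 0.2 kcal/mol apart, inside the margin.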